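What can be read off the drawing before any energy is known? In `C[S-:7].C1CC1[CH2:1][Br:5]>>C[S:7][CH2:1]C1CC1.[Br-:5]` the sulfur S7 carries a formal negative charge and one methyl group. C1 is a methylene carbon that bears the bromine Br5 and, as its only carbon neighbour, a ring of three carbons. S7-C1 forms and C1-Br5 breaks, and the charge ends on Br5 as free bromide.

How high should the climb be? The forecaster reasoned that a primary carbon with a single small ring beside it would leave the side opposite the bromine open to approach. It thought that the bent bonds of the ring might help a developing positive charge at the carbon. The forecaster judged that a soft, polarizable sulfur anion would pair well with a soft carbon and a soft leaving group, and that a polar medium unable to tie the anion down would leave it reactive. The barrier was therefore expected at the low end for such substitutions. For the energy balance, the forecaster argued that bromine would carry the negative charge more comfortably than sulfur, and that the continuum would stabilise bromide somewhat more than the thiolate. The step should then release energy.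

Which barrier is meant has to be fixed before any value is quoted: energies are given in electronic energy at ωB97M-V/def2-TZVP//B3LYP-D3(BJ)/ma-def2-SVP (with p functions on hydrogen) in a conductor-like polarizable continuum model of acetonitrile, unless something else is named, and a barrier is counted from the separated molecules; the geometries were optimised in that medium too. On those terms the saddle point stands at a 9.4 kcal/mol barrier in electronic energy above the separated molecules at ωB97M-V/def2-TZVP//B3LYP-D3(BJ)/ma-def2-SVP (with p functions on hydrogen) in a conductor-like polarizable continuum model of acetonitrile. The blind forecast of 13.0 kcal/mol for the barrier in electronic energy above the separated molecules at ωB97M-V/def2-TZVP//B3LYP-D3(BJ)/ma-def2-SVP (with p functions on hydrogen) in a conductor-like polarizable continuum model of acetonitrile came out 3.6 kcal/mol too high. Across the whole step the products lie at a reaction energy of -39.6 kcal/mol in electronic energy between the separate, relaxed molecules of the two sides at ωB97M-V/def2-TZVP//B3LYP-D3(BJ)/ma-def2-SVP (with p functions on hydrogen) in a conductor-like polarizable continuum model of acetonitrile. On this balance, the blind forecast of -19.0 kcal/mol for the reaction energy in electronic energy between the separate, relaxed molecules of the two sides at ωB97M-V/def2-TZVP//B3LYP-D3(BJ)/ma-def2-SVP (with p functions on hydrogen) in a conductor-like polarizable continuum model of acetonitrile came out 20.6 kcal/mol too high.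

Is that number the only one this saddle point owns? Zero-point energy is the vibrational energy that a molecule keeps even in its lowest state. With it included, going from electronic energy to electronic energy with zero-point energy at B3LYP-D3(BJ)/ma-def2-SVP (with p functions on hydrogen) in a conductor-like polarizable continuum model of acetonitrile moves the barrier, counted from the separated molecules, by 0.2 kcal/mol, which counts as about the same. For the next kind, going from electronic energy to enthalpy at B3LYP-D3(BJ)/ma-def2-SVP (with p functions on hydrogen) in a conductor-like polarizable continuum model of acetonitrile moves the barrier, counted from the separated molecules, by 0.1 kcal/mol, which counts as about the same. What does the free energy do? Here going from electronic energy to free energy (harmonic, 1 atm) at B3LYP-D3(BJ)/ma-def2-SVP (with p functions on hydrogen) in a conductor-like polarizable continuum model of acetonitrile raises the barrier, counted from the separated molecules, by 8.8 kcal/mol. With the low modes treated differently, going from electronic energy to free energy (low modes after Grimme, 1 atm) at B3LYP-D3(BJ)/ma-def2-SVP (with p functions on hydrogen) in a conductor-like polarizable continuum model of acetonitrile raises the barrier, counted from the separated molecules, by 9.7 kcal/mol. The standard state remains to be chosen, and the harmonic value then reads as a 16.3 kcal/mol barrier in free energy (harmonic, 1 M) above the separated molecules at ωB97M-V/def2-TZVP//B3LYP-D3(BJ)/ma-def2-SVP (with p functions on hydrogen) in a conductor-like polarizable continuum model of acetonitrile.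

And what if the geometries stay and only the level changes? Then the barrier in electronic energy above the separated molecules in a conductor-like polarizable continuum model of acetonitrile, always with the saddle point and the minima on both sides as optimised at B3LYP-D3(BJ)/ma-def2-SVP (with p functions on hydrogen), comes to 5.2 kcal/mol at B3LYP-D3(BJ)/ma-def2-SVP (with p functions on hydrogen), 3.9 kcal/mol at B3LYP-D3(BJ)/def2-TZVP, 7.3 kcal/mol at PBE0-D3(BJ)/def2-TZVP, 10.4 kcal/mol at ωB97X-D/def2-TZVP and 9.4 kcal/mol at ωB97M-V/def2-TZVP.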